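`CC(=O)[C:8]1=[CH:6][CH2:2][O:1][S@:5](=O)[CH2:3]1`

An acetyl group sits on C8 of the six-membered ring in `CC(=O)[C:8]1=[CH:6][CH2:2][O:1][S@:5](=O)[CH2:3]1`, and C8 carries the ring double bond to C6. From C6 the ring runs through the methylene carbon C2 to O1, then to S5, then through the methylene carbon C3 back to C8. S5 is a stereocentre and bears a second oxygen outside the ring, drawn double. The step as drawn is `CC(=O)[C:8]1=[CH:6][CH2:2][O:1][S@:5](=O)[CH2:3]1>>CC(=O)[C:8]([CH:6]=[CH2:2])=[CH2:3].O=[S:5]=[O:1]`.

The step drawn here, read from left to right, is a retro-hetero-Diels-Alder loss of sulfur dioxide from a sultine to a diene.

Which bonds are lost? C3-S5 breaks and C2-O1 breaks. Both are single bonds of the ring, and each joins a methylene carbon to a ring heteroatom. The ring opens at these two places, and the drawing divides into one carbon piece and one sulfur piece.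

What is new in the products? In the diene `[CH2:2]=[CH:6][C:8](=[CH2:3])C(C)=O`, C3-C8 rises to a double bond, C6-C2 rises to a double bond, and C8-C6 drops to a single bond. C3 and C2 are now the two methylene ends of the open chain, and the acetyl group stands on the inner carbon C8. In `O=[S:5]=[O:1]`, O1-S5 rises to a double bond, and S5 bears two doubly bonded oxygens.

One level throughout, B3LYP-D3(BJ)/def2-SVP, geometries and harmonic frequencies included; 298.15 K, an ideal gas at 1 atm; in this class one molecule passes through the saddle point; each barrier is taken from the reactant at its lowest located minimum.

A free energy of activation holds more than the electronic barrier: the changes in zero-point energy and thermal enthalpy, and the entropy change times minus the temperature.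

A correction of -2.2 kcal/mol leads from this step's barrier of 23.8 kcal/mol in electronic energy to 21.6 kcal/mol in free energy.

-0.6 kcal/mol is the entropy term by itself: translation and nearly all rotation of the single molecule carry through to the saddle point unchanged.

324 steps of the class are counted: their median correction is -1.9 kcal/mol, and four of five run from -2.3 kcal/mol to -1.2 kcal/mol; this step's correction lies inside that range.

The rule to carry over: electronic barrier less 1.9 kcal/mol gives the barrier in free energy, within 0.7 kcal/mol for at least four in five counted steps.

The rule's answer for this step is 21.9 kcal/mol, the calculated barrier 21.6 kcal/mol; they part by 0.3 kcal/mol: inside the margin.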